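Take the step as drawn, and begin with the groups that sit on its reacting atoms: `O=[C:8]1C=C[CH:1]([OH:9])[O:3]1>>O=[C:8](/C=C\[CH:1]=[O:3])[OH:9]`. A carbon-oxygen bond forms, two carbon-oxygen bonds break and a carbon-oxygen single bond becomes a double bond: this pattern the step shares with the other members of its class, steps that start from one molecule, all from two public data sets, all recomputed at one level. Membership goes by the changing bonds and by which of them share an atom, not by what else the molecule bears; the largest member has 10 non-hydrogen atoms. What do you see on the left? You see a five-membered ring built from C8, O3, C1 and two further carbons joined by a double bond. What sits on C1? It carries one hydrogen and a hydroxyl group, whose oxygen is O9, and it is bound to the ring oxygen O3 and to a carbon of that double bond. And on C8? It is a carbonyl carbon, with a doubly bonded oxygen outside the ring, and O3 links it to C1 as the ring oxygen of an ester group. Now read off the changes. C1-O9 breaks and C8-O9 forms, C8-O3 breaks and opens the ring, and C1-O3 rises to a double bond. At the saddle point, C1, O3, C8 and O9 form a ring of four atoms. What is new on the right? You have an open chain with an aldehyde group at C1, which bears its hydrogen and the double bond to O3, and a carboxylic acid group at C8, which now bears the hydroxyl group of O9. Measured from the minimum at the reactant end of the path, the two barriers share one level, B3LYP-D3(BJ)/def2-SVP in the gas phase, which also gave geometries and harmonic frequencies; in this class one molecule passes through the saddle point. The energy that vibrations keep at absolute zero, the zero-point energy, differs between starting point and saddle point: that difference is added to the electronic barrier. This step's barrier goes from 65.9 kcal/mol in electronic energy to 63.3 kcal/mol with zero-point energy: by -2.6 kcal/mol. -2.7 kcal/mol is the median correction over 110 of the class's steps, and -3.4 kcal/mol to -1.6 kcal/mol holds four in five of them; the step told here lies inside that range. The rule to carry over: electronic barrier less 2.7 kcal/mol gives the barrier with zero-point energy, within 1.1 kcal/mol for at least four in five counted steps. 65.9 kcal/mol less 2.7 kcal/mol leaves 63.2 kcal/mol; computed: 63.3 kcal/mol; the gap, 0.1 kcal/mol, lies inside the margin.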